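`CCC[N+:7]#[C-:6].CO[c:4]1[n:5][n:8][c:1](OC)[n:2][n:9]1`

Let us stay with what is drawn on the board. On the left stands a propyl chain on N7, and N7 carries the terminal carbon C6, with a formal plus on N7 and a formal minus on C6. Beside it stands a six-membered ring of four nitrogens and two carbons, and a methoxy group sits on each ring carbon, C1 and C4. These two carbons face each other across the ring, with N5 and N8 along one edge and N2 and N9 along the other. We write the step like this: `CCC[N+:7]#[C-:6].CO[c:4]1[n:5][n:8][c:1](OC)[n:2][n:9]1>>CCC[N:7]=[C:6]1[C@:4]2(OC)[N:5]=[N:8][C@@:1]1(OC)[N:2]=[N:9]2`. As drawn, from left to right, this step is a [4+1] cycloaddition of an isocyanide to a 1,2,4,5-tetrazine.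

C6 ends up bonded to both C4 and C1, so C6-C4 and C6-C1 are the two new bonds, and the ring carries a one-carbon bridge. N8-N5 and N9-N2 rise to double bonds. C4-N5, C4-N9, N2-C1 and C1-N8 drop to single bonds, and C6-N7 drops from a triple to a double bond.

We take the saddle point and the minima on both sides as optimised at B3LYP-D3(BJ)/def2-SVP; each other level is a single point on those structures. How high is the saddle point at the geometry's own level? What do the other levels give on the same structures? How far do those values stand from the first one?

One convention for all that comes: unless something else is named, an energy here is an electronic energy at B3LYP-D3(BJ)/def2-SVP in the gas phase and a barrier is counted from the separated molecules. For this step, the calculation arrives at a 16.5 kcal/mol barrier above the separated molecules, in electronic energy at B3LYP-D3(BJ)/def2-SVP in the gas phase. We take the other basis set next, and the single points give a 15.5 kcal/mol barrier above the separated molecules, in electronic energy at B3LYP-D3(BJ)/6-31G(d)//B3LYP-D3(BJ)/def2-SVP in the gas phase. Our remaining level carries a 10.1 kcal/mol barrier above the separated molecules, in electronic energy at PBE0-D3(BJ)/def2-SVP//B3LYP-D3(BJ)/def2-SVP in the gas phase.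

Now the two ends of the step, with the levels in the same order. The geometry's own level gives a reaction energy of 3.0 kcal/mol between the separate, relaxed molecules of the two sides, in electronic energy at B3LYP-D3(BJ)/def2-SVP in the gas phase. Next on our list stands a reaction energy of 0.7 kcal/mol between the separate, relaxed molecules of the two sides, in electronic energy at B3LYP-D3(BJ)/6-31G(d)//B3LYP-D3(BJ)/def2-SVP in the gas phase. The remaining level has a reaction energy of -5.6 kcal/mol between the separate, relaxed molecules of the two sides, in electronic energy at PBE0-D3(BJ)/def2-SVP//B3LYP-D3(BJ)/def2-SVP in the gas phase.

Back to the saddle point, then, and to the distance between the barriers. Set against B3LYP-D3(BJ)/def2-SVP, B3LYP-D3(BJ)/6-31G(d)//B3LYP-D3(BJ)/def2-SVP moves the barrier, counted from the separated molecules, by 1.0 kcal/mol: the two values count as about the same; both barriers are in electronic energy in the gas phase. For the remaining level, set against B3LYP-D3(BJ)/def2-SVP, PBE0-D3(BJ)/def2-SVP//B3LYP-D3(BJ)/def2-SVP lowers the barrier, counted from the separated molecules, by 6.4 kcal/mol; both barriers are in electronic energy in the gas phase.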